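`C[N+:1](C)([C@@H:2](c1ccoc1)[CH:5]=[CH2:3])[O-:6]`

The bonds to be made and broken, C3-O6 and C2-N1, stand in `C[N+:1](C)([C@@H:2](c1ccoc1)[CH:5]=[CH2:3])[O-:6]>>C[N:1](C)[O:6][CH2:3]/[CH:5]=[CH:2]\c1ccoc1`. The step drawn here, read from left to right, is a [2,3]-Meisenheimer rearrangement of an allylic amine oxide. The reactant is neutral overall, with a formal positive charge on N1 and a formal negative charge on O6. N1 carries two methyl groups, O6 and C2. C2 is a stereocentre that bears one hydrogen, a furan ring and the vinyl group made up of C5 and C3, with C3 as its terminal methylene carbon. The furan ring has five ring atoms, and its link to C2 runs through a ring carbon that has no bond to the ring oxygen. C2-N1 breaks, and N1 and O6 lose their formal charges. C3-O6 forms, which makes the product a hydroxylamine ether with O6 between N1 and C3. C3-C5 drops to a single bond, and C5-C2 rises to a double bond. Across that double bond the drawing places C3 and the furan ring cis, and C2 is no longer a stereocentre. The structures are the gas-phase ones throughout, and a solvent model is laid on them in single-point calculations; a barrier is counted from the reactant at its lowest located minimum; one level serves throughout, B3LYP-D3(BJ)/def2-SVP, and the energies are electronic. For this step the calculation gives a barrier of 13.4 kcal/mol in a conductor-like polarizable continuum model of acetonitrile and of 12.2 kcal/mol in the SMD (solvation model based on density) continuum model of acetonitrile: the change of model shifts the barrier by -1.2 kcal/mol. Taking the 89 counted steps of the class together, the same change of model shifts the barrier by -1.0 kcal/mol in the median, and by -1.5 kcal/mol to -0.8 kcal/mol in eight of ten; this step, itself counted, lies within that span. For a further step that belongs to this class, the barrier in the conductor-like model of acetonitrile less 1.0 kcal/mol serves as the estimate of the one in the SMD model of acetonitrile; the margin on that is 0.5 kcal/mol, the span's greatest distance from the median; the margin tells how well the one model's barrier can stand in for the other's, nothing on either model's accuracy. For the step at hand, 13.4 kcal/mol less 1.0 kcal/mol gives 12.4 kcal/mol, and the calculation in the SMD model of acetonitrile has 12.2 kcal/mol; the gap, 0.2 kcal/mol, lies inside the margin; had nothing been taken off, 1.2 kcal/mol would lie between the two. On the same geometries the more reliable ωB97M-V/def2-TZVP puts this step's gas-phase barrier 12.9 kcal/mol higher than B3LYP-D3(BJ)/def2-SVP does.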